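At the reactant end of the path, before any bond has started to change, there is one molecule, `O=c1oc(-c2ccccc2)nn1C(F)F`. The whole step as drawn, with labels on the reacting atoms, is `O=[c:7]1[o:3][c:2](-c2ccccc2)[n:1][n:8]1C(F)F>>O=[C:7]=[O:3].FC(F)[N-:8][N+:1]#[C:2]c1ccccc1`.

The step drawn here, read from left to right, is a loss of carbon dioxide from a 1,3,4-oxadiazol-2(3H)-one to a nitrile imine.

What is the reactant at its reacting atoms? It holds one five-membered ring that carries a carbonyl oxygen. With labels it reads `O=[c:7]1[o:3][c:2](-c2ccccc2)[n:1][n:8]1C(F)F`. Going round the ring from the carbonyl carbon, the atoms are C7, O3, C2, N1 and N8, and N8 closes the ring back to C7. The carbonyl oxygen is outside the ring, on C7, and carries no label.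

Which groups sit on these atoms? C2 bears a phenyl group. N8 bears a difluoromethyl group, whose carbon holds two fluorines and one hydrogen. O3 and N1 bear no group at all: each is bonded to its two ring neighbours and to nothing else. Neither group moves in this step. The phenyl group is on C2 at both ends of the drawn reaction, and the difluoromethyl group is on N8 at both ends.

Which bonds change? Two ring bonds break, C2-O3 and N8-C7. No bond forms between atoms that are apart in the reactant. With the ring cut in two places, one molecule becomes two: C7, O3 and the carbonyl oxygen leave as one fragment, and N8, N1 and C2 remain as the other, with their groups.

What stands at the product end? One product is carbon dioxide, `O=[C:7]=[O:3]`, in which C7 is bonded to O3 and to the former carbonyl oxygen and to nothing else. C7-O3 rises to a double bond. The other product is the nitrile imine `FC(F)[N-:8][N+:1]#[C:2]c1ccccc1`, an open chain that runs from N8 through N1 to C2. C2-N1 is drawn there as a triple bond. N8 bears a formal negative charge and N1 a formal positive charge, and C2 is bonded only to N1 and to the phenyl group.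

Counted from the minimum at the reactant end of the path, the energies are electronic, at B3LYP-D3(BJ)/def2-SVP in the gas phase; how far a bond has come is measured by the share made of its change in Wiberg bond order from end to end of the path.

49.8 kcal/mol up to the saddle point, +34.2 kcal/mol from end to end of the path.

The saddle point has C2-O3 at 2.40 Å (bond order 0.13) and N8-C7 at 1.70 Å (bond order 0.58).

The 89 steps of its class, computed alike, have a median of 70% for how far the two breaking bonds have come at the saddle point, and eight of ten lie between 68% and 70%; here it is 68% on the mean: this step lies at the lower edge of that span, within a point of its end.

Cut in two at their median reaction energy, +38.3 kcal/mol, these steps stand so: the less uphill half has its saddle points at a median of 70%, the other half at 69%: within a point of each other: in this class the two halves do not part; this step is of the less uphill half.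

Beside two other classes computed alike, from the most downhill on, each with its median reaction energy and the median of how far the bonds have come at its saddle points: 69 steps of the kind a 1,3-dipolar cycloaddition of a nitrile ylide to an alkyne: -89.7 kcal/mol, 17%; 675 steps of the kind a 1,3-dipolar cycloaddition of a diazo compound to an alkene: -23.3 kcal/mol, 34%; this step's own class, 89 steps: +38.3 kcal/mol, 70%.

In 99 of every 100 steps of this step's class the bond that stands in C2-O3's place is further along at the saddle point than the one in N8-C7's, in 0 the other way round; in 1 the two are level or no call can be made; in this step C2-O3 is the further along.

Eight of ten or more of the steps of this step's class keep within 2 points of its median; allow for as much on a next step of the class. At the more reliable ωB97M-V/def2-TZVP the median reaction energy for the 1,3-dipolar cycloaddition of a diazo compound to an alkene would be about -31 kcal/mol in place of -23.3 kcal/mol.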